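`Fc1ccc([C:5]#[N+:1][O-:2])cc1.CS[CH:3]=[CH2:4]`

The case turns on a ring of five reacting atoms: C5, N1 and O2 of the nitrile oxide, and C3 and C4 of the alkene. In `Fc1ccc([C:5]#[N+:1][O-:2])cc1` these three atoms stand in a row, C5 carrying the fluorophenyl group, N1 the formal positive charge and O2 the formal negative one. In `CS[CH:3]=[CH2:4]` the carbon C3 bears the methylthio group and C4 is the unsubstituted methylene end. The product `CS[C@@H:3]1[C:5](c2ccc(F)cc2)=[N:1][O:2][CH2:4]1` holds all five atoms in one ring, with the sulfur substituent on the ring carbon next to C5.

Reading the drawn structures against each other gives the list of changes. C5-C3 forms, and O2-C4 forms. The triple bond C5-N1 drops to a double bond, and the double bond C3-C4 drops to a single bond. No bond of either partner is broken outright, and the formal charges on N1 and O2 are gone in the product.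

The drawings leave several things open. Where on the way from reactants to product does the energy maximum lie? How high is it? How long are the two new bonds there? Do all these changes belong to one event, or is there a pause between them? These are questions for the computed path, and two conventions are needed to follow it. For the energies, barriers are counted from the complex of the two partners; unless something else is named they are given in electronic energy, in the gas phase, at B3LYP-D3(BJ)/def2-SVP. For the bonding, the bond orders are of Wiberg's kind, in the IAO basis.

The place to begin is the reactant end of the path, where the matter of interest is the distance of C5 from C3 and of O2 from C4, and what the arrangement costs. In the calculation, at 1% of the stretch of the path in which the bonds change the electronic energy at B3LYP-D3(BJ)/def2-SVP in the gas phase is 9.4 kcal/mol above the complex of the two partners, with C5-C3 at 2.58 Å (bond order 0.05), O2-C4 at 2.51 Å (0.06).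

The next thing to locate is the top of the profile, where the same two contacts are to be inspected again. On the computed path, at 37% of that stretch the energy is 18.0 kcal/mol, with C5-C3 at 2.19 Å (bond order 0.32), O2-C4 at 2.20 Å (0.28). This is the saddle point itself: the transition state comes at 37% of the stretch of the path in which the bonds change, and judged by how far the bond changes have come, the transition state is early.

What do the two new bonds look like on the product side of the summit, and what is the energy there? The optimised path has a point that serves for this: at 52% of the stretch of the path in which the bonds change the electronic energy at B3LYP-D3(BJ)/def2-SVP in the gas phase is 14.6 kcal/mol above the complex of the two partners, with C5-C3 at 2.01 Å (bond order 0.54), O2-C4 at 2.06 Å (0.47).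

For each of the two new bonds the calculation also marks the midpoint of its own change. For the carbon-carbon contact, C5-C3 reaches half of its change at 49% of the stretch of the path in which the bonds change; for the oxygen-carbon contact, O2-C4 reaches half of its change at 52% of that stretch.

On the question of a pause between the changes, along the path the bonds change in one stage.

There remains the height of the summit. The path's own description of the cycloaddition yields a barrier in electronic energy above the complex of the two partners at B3LYP-D3(BJ)/def2-SVP in the gas phase that comes to 18.0 kcal/mol. A single-point treatment on the same geometries returns a barrier in electronic energy above the complex of the two partners at ωB97M-V/def2-TZVP//B3LYP-D3(BJ)/def2-SVP in the gas phase that comes to 20.1 kcal/mol.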